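Let us begin with what the forecaster could see: the structures and the bonds that change, and none of the calculated numbers. It could see no energy, no length and no charge. Here is the step on the board: `CC(C)[C:5](=[CH2:4])[CH2:1][O:8][S@:7](C)=O>>CC(C)[C:5]([CH2:4][S@@:7](C)(=O)=[O:8])=[CH2:1]`. As drawn, from left to right, this step is a [2,3] rearrangement of an allyl sulfinate to an allyl sulfone.

We read the drawing together. C1 is a methylene carbon joined to O8, and O8 is joined to S7. S7 carries a methyl group and a second oxygen. C5 carries the isopropyl group and is double-bonded to the methylene carbon C4. C4-S7 forms and C1-O8 breaks. C4-C5 drops to a single bond, while C5-C1 rises to a double bond and O8-S7 rises to a double bond. The reacting atoms C1, C5, C4, S7 and O8 form a ring of five atoms at the transition state.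

Now the forecaster's thinking. The forecaster pictured S7 swinging over to C4 in one motion with O8 letting go of C1. The forecaster reasoned that C1-O8 would have to break in full while C4-S7 was only partly formed. It expected the sulfur lone pair and the alkene to need aligning inside the five-atom loop. It expected the isopropyl group on C5 to raise the barrier slightly. The forecaster concluded that these demands would fix the height of the barrier. For the saddle point, it expected C1-O8 to be stretched well past its normal length. It reasoned that C4-S7 would stay long on account of the natural length of carbon-sulfur bonds, and it expected the forming side to trail the breaking side. The forecaster argued that a product so much more stable than the reactant should keep the saddle from lying late. It judged that bond breaking would have advanced further than bond forming. The forecaster concluded that the transition state would be central.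

We open the calculation with the energies. What follows is free energy (low modes after Grimme, 1 atm) at ωB97M-V/def2-TZVP on geometries from B3LYP-D3(BJ)/def2-SVP in the gas phase wherever nothing else is named, with each barrier counted from the minimum at the reactant end of the path. For the whole step the calculation has a reaction energy of -10.0 kcal/mol in free energy (low modes after Grimme, 1 atm) between the minima at the two ends of the path at ωB97M-V/def2-TZVP//B3LYP-D3(BJ)/def2-SVP in the gas phase. The climb to the saddle comes out as a 35.7 kcal/mol barrier in free energy (low modes after Grimme, 1 atm) above the minimum at the reactant end of the path at ωB97M-V/def2-TZVP//B3LYP-D3(BJ)/def2-SVP in the gas phase. The blind forecast of 28.0 kcal/mol for the barrier in free energy (low modes after Grimme, 1 atm) above the minimum at the reactant end of the path at ωB97M-V/def2-TZVP//B3LYP-D3(BJ)/def2-SVP in the gas phase came out 7.7 kcal/mol too low.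

We turn to the two bonds on the board. The drawn bond between C1 and O8 has a C1-O8 distance of 1.44 Å at the reactant end of the path. The optimised saddle has a C1-O8 distance of 2.10 Å at the transition state. The forecast of 2.05 Å for C1-O8 came out 0.05 Å too short, which counts as a hit.

On the sulfur side, the finished bond has a C4-S7 distance of 1.84 Å at the product end of the path. In the saddle structure we find a C4-S7 distance of 2.57 Å at the transition state. The forecast of 2.45 Å for C4-S7 came out 0.12 Å too short, which counts as a hit.

Lengths alone leave us wanting a measure of bonding. The bond orders are of Wiberg's kind, in the IAO basis and the charges are IAO charges, at B3LYP-D3(BJ)/def2-SVP. The two drawn changes show a C1-O8 bond order of 0.34 at the transition state and a C4-S7 bond order of 0.21. Around the ring we find a C5-C1 bond order of 1.41, an O8-S7 bond order of 1.02 and a C4-C5 bond order of 1.48. On the oxygen we have O8 with a charge of -0.57 e at the reactant end of the path, then O8 with a charge of -0.76 e at the transition state. On the sulfur we have S7 with a charge of 1.23 e at the reactant end of the path, then S7 with a charge of 1.44 e at the transition state.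

Let us put the bond changes on a common scale. C1-O8 stands at 63% of its change in bond order, and C4-S7 stands at 28% of its change in bond order. On average the two forming and breaking bonds stand at 46% of their change in bond order, with a synchronicity of 0.61 at the transition state. C1-O8 is further along than C4-S7 at the transition state. Along the path the bonds change in one stage, and along the path C1-O8 changes before C4-S7.

That leaves the position of the saddle on the path. The blind forecast that the transition state would be central holds: the transition state is central.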